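The bond to be made in `C[Si](C)(C)/[CH:10]=[CH:1]/[CH:6]=[CH:11]\[CH:7]=[CH:8]/[CH:5]=[CH2:9]>>C[Si](C)(C)[C@@H:10]1[CH2:9]\[CH:5]=[CH:8]/[CH:7]=[CH:11]\[CH:6]=[CH:1]/1` is C9-C10: it forms between the two ends of the chain. None has to break. The double bonds have to move instead. C9-C5, C8-C7, C11-C6 and C1-C10 each drop to a single bond, while C5-C8, C7-C11 and C6-C1 each rise to a double bond. The trimethylsilyl group stays on C10, and C9 ends up as a methylene group. Going round the drawn product, C10, C1, C6, C11, C7, C8, C5 and C9 make a ring of eight carbon atoms.

As drawn, from left to right, this step is an 8 pi electrocyclic ring closure of an octatetraene. The overall barrier would be counted from the lowest conformer of the tetraene; the reactant end of the computed path is a coiled form of the chain that lies above that conformer, so a height counted from that end is smaller and is not the overall barrier of the reaction.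

Where does the calculation locate this step? The saddle point and the minima on both sides were optimised at B3LYP-D3(BJ)/def2-SVP, and each further level in this account is a single point on those geometries.

How high is the barrier at the level of the geometries, and what lies between the two ends of the path? Unless the sentence names something else, read every energy as electronic energy at B3LYP-D3(BJ)/def2-SVP in the gas phase and every barrier as measured from the minimum at the reactant end of the path. For the ring closure, the calculation arrives at a 1.5 kcal/mol barrier at B3LYP-D3(BJ)/def2-SVP in the gas phase, in electronic energy, above the minimum at the reactant end of the path. The ring product comes with a reaction energy of -17.5 kcal/mol at B3LYP-D3(BJ)/def2-SVP in the gas phase, in electronic energy, between the minima at the two ends of the path.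

What does the single point with the same basis set give? The closure now costs a 3.1 kcal/mol barrier at B3LYP/def2-SVP//B3LYP-D3(BJ)/def2-SVP in the gas phase, in electronic energy, above the minimum at the reactant end of the path. For the ring product, the calculation has a reaction energy of -16.5 kcal/mol at B3LYP/def2-SVP//B3LYP-D3(BJ)/def2-SVP in the gas phase, in electronic energy, between the minima at the two ends of the path. How large is the shift in the barrier? In electronic energy in the gas phase, the change from B3LYP-D3(BJ)/def2-SVP to B3LYP/def2-SVP//B3LYP-D3(BJ)/def2-SVP raises the barrier, counted from the minimum at the reactant end of the path, by 1.6 kcal/mol.

The last question concerns the single point with another functional and another basis set. What does it give for the same saddle point? Here the closure costs a 1.0 kcal/mol barrier at PBE0-D3(BJ)/def2-TZVP//B3LYP-D3(BJ)/def2-SVP in the gas phase, in electronic energy, above the minimum at the reactant end of the path. The ring product comes with a reaction energy of -21.1 kcal/mol at PBE0-D3(BJ)/def2-TZVP//B3LYP-D3(BJ)/def2-SVP in the gas phase, in electronic energy, between the minima at the two ends of the path. And the shift in the barrier? In electronic energy in the gas phase, the change from B3LYP-D3(BJ)/def2-SVP to PBE0-D3(BJ)/def2-TZVP//B3LYP-D3(BJ)/def2-SVP moves the barrier, counted from the minimum at the reactant end of the path, by 0.5 kcal/mol: the two values count as about the same.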